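We have two bonds to make, and the labelled step on the board names them: `C/[CH:4]=[CH:9]/[CH:2]=[CH:6]/Cl.COC(=O)C[CH:7]=[O:8]>>COC(=O)C[C@@H:7]1[C@H:4](C)[CH:9]=[CH:2][C@H:6](Cl)[O:8]1`. C4-C7 forms and C6-O8 forms. Along the way C4-C9 drops to a single bond, C2-C6 drops to a single bond, C7-O8 drops to a single bond, and C9-C2 rises to a double bond. As drawn, from left to right, this step is a hetero-Diels-Alder reaction of a diene with a heterodienophile. At the transition state the reacting atoms form a ring of six atoms, and the shape is endo.

So how high is this saddle point? And when we say "the barrier", which kind of energy do we mean, and from which zero do we count? Let us fix our convention: energies are given in electronic energy at ωB97M-V/def2-TZVP//B3LYP-D3(BJ)/def2-SVP in the gas phase and a barrier is counted from the separated molecules, unless something else is named. Our reference number for this saddle point is a barrier of 24.5 kcal/mol at ωB97M-V/def2-TZVP//B3LYP-D3(BJ)/def2-SVP in the gas phase, in electronic energy, above the separated molecules.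

Now we walk through the kinds of energy, beginning from that bare electronic number. The next kind along gives a barrier of 26.7 kcal/mol at ωB97M-V/def2-TZVP//B3LYP-D3(BJ)/def2-SVP in the gas phase, in electronic energy with zero-point energy, above the separated molecules. The enthalpy of activation is the heat content of the transition state minus that of the starting molecules, with zero-point and thermal energy included on both sides. For our saddle point we have a barrier of 25.7 kcal/mol at ωB97M-V/def2-TZVP//B3LYP-D3(BJ)/def2-SVP in the gas phase, in enthalpy, above the separated molecules. Free energy is the next entry on the board, and it brings a barrier of 40.1 kcal/mol at ωB97M-V/def2-TZVP//B3LYP-D3(BJ)/def2-SVP in the gas phase, in free energy (harmonic, 1 atm), above the separated molecules. Then we revisit the low modes and write a barrier of 40.9 kcal/mol at ωB97M-V/def2-TZVP//B3LYP-D3(BJ)/def2-SVP in the gas phase, in free energy (low modes after Grimme, 1 atm), above the separated molecules. Last comes the standard state, which gives a barrier of 38.2 kcal/mol at ωB97M-V/def2-TZVP//B3LYP-D3(BJ)/def2-SVP in the gas phase, in free energy (harmonic, 1 M), above the separated molecules and, with the low modes treated as before, a barrier of 39.0 kcal/mol at ωB97M-V/def2-TZVP//B3LYP-D3(BJ)/def2-SVP in the gas phase, in free energy (low modes after Grimme, 1 M), above the separated molecules.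

So far every count has started from the separated molecules. The two partners also form a complex, and that minimum at the reactant end of the path is a starting point of its own. From there we count a barrier of 28.4 kcal/mol at ωB97M-V/def2-TZVP//B3LYP-D3(BJ)/def2-SVP in the gas phase, in electronic energy, above the complex of the two partners. The same saddle point also stands at a barrier of 32.0 kcal/mol at ωB97M-V/def2-TZVP//B3LYP-D3(BJ)/def2-SVP in the gas phase, in free energy (harmonic, 1 atm), above the complex of the two partners. And how far apart do the two zeros lie at the level of the geometries? Counted from the complex of the two partners the barrier in electronic energy at B3LYP-D3(BJ)/def2-SVP in the gas phase is 6.8 kcal/mol higher than counted from the separated molecules. One caution: in a basis of this size each partner borrows the other's basis functions once the two are close, which lowers the complex and the transition state by a few kcal/mol against the separated molecules (basis-set superposition).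

Where does the step lead? It ends in the product `COC(=O)C[C@H]1O[C@@H](Cl)C=C[C@H]1C`. The step has a -25.8 kcal/mol reaction energy at ωB97M-V/def2-TZVP//B3LYP-D3(BJ)/def2-SVP in the gas phase, in electronic energy, between the minima at the two ends of the path. The geometry level gives a -23.2 kcal/mol reaction energy at B3LYP-D3(BJ)/def2-SVP in the gas phase, in electronic energy, between the minima at the two ends of the path.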